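`O=[C:3]=[C:1](Br)Br.[CH:6]#[CH:9]>>O=[C:3]1[C:1](Br)(Br)[CH:9]=[CH:6]1`

`COC[C:1](COC)=[C:3]=O.[CH:6]#[CH:9]>>COC[C:1]1(COC)[C:3](=O)[CH:6]=[CH:9]1`

Taken from left to right as drawn, the one reaction is a [2+2] cycloaddition of a ketene with an alkyne to a cyclobutenone and so is the other.

One change separates the two drawings: the bromo member has two bromine atoms on C1 of the ketene, and the methoxymethyl member has two methoxymethyl groups there. The rest I can go through once for both members. Left-hand side: two separate molecules, the ketene, with C1 double-bonded to C3 and the oxygen on C3, and the alkyne, with C6 triple-bonded to C9. Right-hand side: one molecule, a cyclobutenone, its four-membered ring running C1, C3, C6, C9 and back to C1. Two bonds are new on the right: C1-C9 forms and C3-C6 forms. No bond breaks. C1-C3 drops to a single bond. C6-C9 drops to a double bond. Now the changed group. On both sides of each reaction it stands on C1, an atom whose bonds change; on the right, C1 is the ring carbon between C3 and C9. In the bromo member, each bromine is bonded directly to C1. In the methoxymethyl member, each group is bonded to C1 through its methylene carbon, so that carbon is next to C1 and the ether oxygen is further off.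

The four numbers rest on the structures optimised in the gas phase; a difference of 1.0 kcal/mol or less is too close to call; above that, the lower reaction energy is the more negative or less positive one; the four reaction energies are electronic energies, computed at B3LYP-D3(BJ)/def2-SVP; one definition serves both members: right-hand side less left-hand side, taken between the separate, relaxed molecules of the two sides.

The reaction energies in the gas phase are -54.2 kcal/mol (the bromo member) and -44.3 kcal/mol (the methoxymethyl member), so that the bromo member lies 9.9 kcal/mol lower.

In a conductor-like polarizable continuum model of toluene the reaction energy of the bromo member is -54.5 kcal/mol and that of the methoxymethyl member -43.7 kcal/mol; the difference comes to 10.8 kcal/mol, and the lower value belongs to the bromo member.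

The methoxymethyl member's reaction energy less the bromo member's equals the energy of an exchange on paper, in which the methoxymethyl member's reaction runs forwards and the bromo member's backwards.

From the gas phase to the conductor-like model of toluene, -0.3 kcal/mol is the shift of the bromo member's reaction energy and +0.6 kcal/mol that of the methoxymethyl member's: the difference goes from +9.9 kcal/mol to +10.8 kcal/mol, a change of 0.9 kcal/mol.

In this class, where 63 pairs of 55 reactions are counted, by size, reaction energies shift by 0.5 kcal/mol in the median and differences change by 0.3 kcal/mol; eight in ten differences change by no more than 0.9 kcal/mol; a lower member is named in the gas phase in 57 pairs; in the conductor-like model of toluene that member stays lower in 54, gives way in none, and the call is too close in 3; this pair was itself counted.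

In the case of one more pair from this class, estimate the difference in the conductor-like model of toluene by the one in the gas phase; eight times out of ten the two lie within 0.9 kcal/mol; the lower member stays the lower in 54 of 57 pairs that can be ranked; single reaction energies are shifted more, but less than twice as much: 0.5 kcal/mol against 0.3 kcal/mol in the median; agreement between the two settings is counted; the accuracy of the continuum model is a separate matter.

In this pair the difference changes by 0.9 kcal/mol, within the rule's 0.9 kcal/mol; and the bromo member keeps the lower reaction energy from the gas phase to the conductor-like model of toluene.

How often such an estimate holds was counted on some computed cases of the class; for further cases it may hold less often.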